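Two bonds have to break in `FC(F)(F)[C:4]1=[C:9](Cl)[C@H:3]2CC[C@@H:1]1[C:7]2=[O:6]>>[O+:6]#[C-:7].FC(F)(F)[C:4]1=[CH:1]CC[CH:3]=[C:9]1Cl`: C3-C7 and C1-C7. The step drawn here, read from left to right, is a cheletropic loss of carbon monoxide from a cyclic ketone to a diene.

What is the molecule on the left? `[O:6]=[C:7]1[C@H:1]2CC[C@@H:3]1[C:9](Cl)=[C:4]2C(F)(F)F` is a bridged bicyclic ketone. Its carbonyl carbon C7 bears O6 and spans C1 and C3. These two carbons are also linked by a chain of two methylene groups and, on the other side, through C4 and C9, which share a double bond.

What sits at the reacting atoms? C1 and C3 each carry one hydrogen. C4 is bonded to C1 and carries the trifluoromethyl group. C9 is bonded to C3 and carries the chlorine atom.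

What stands on the right? One molecule is carbon monoxide, `[C-:7]#[O+:6]`, which holds C7 and O6, drawn with a triple bond, a formal negative charge on C7 and a formal positive charge on O6. The other is `FC(F)(F)C1=CCCC=C1Cl`, a six-membered ring with two carbon-carbon double bonds.

How does the ring change? C3-C9 rises to a double bond, C4-C1 rises to a double bond, and C9-C4 drops to a single bond. C1 and C3 have four bonded neighbours in the ketone and three in the diene.

The energies are electronic, in the gas phase; by reaction energy is meant the difference between the separate, relaxed molecules of the two sides; both levels are run on one set of geometries, from B3LYP-D3(BJ)/def2-SVP. From B3LYP-D3(BJ)/def2-SVP to ωB97M-V/def2-TZVP this step's reaction energy goes from 10.7 kcal/mol to 6.9 kcal/mol; the shift is -3.8 kcal/mol. In this class, with 454 steps counted, the median shift is -4.6 kcal/mol, with eight of ten between -6.5 kcal/mol and -3.4 kcal/mol; among those counted, this step lies inside that span. As to a further step of the class, take 4.6 kcal/mol off the value at B3LYP-D3(BJ)/def2-SVP, and the result estimates its reaction energy at ωB97M-V/def2-TZVP, usually to within 1.9 kcal/mol, as far as that span reaches from the median; the margin tells how well the one level can stand in for the other in this class, not how accurate either is. On this step: 10.7 kcal/mol less 4.6 kcal/mol gives 6.1 kcal/mol, where ωB97M-V/def2-TZVP gives 6.9 kcal/mol; the difference, 0.8 kcal/mol, is inside the margin.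

How often such an estimate holds was counted on some computed cases of the class; for further cases it may hold less often.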